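The methoxymethyl member: `CC[N+:6](=[CH2:5])[O-:2].COCC[C:3]#[CH:1]>>CC[N:6]1[CH2:5][CH:1]=[C:3](CCOC)[O:2]1`. The oxazol-2-yl member: `CC[N+:6](=[CH2:5])[O-:2].c1coc(C[C:3]#[CH:1])n1>>CC[N:6]1[CH2:5][CH:1]=[C:3](Cc2ncco2)[O:2]1`. As drawn, from left to right, either reaction is a 1,3-dipolar cycloaddition of a nitrone to an alkyne.

The nitrone is the same in both reactions: the methylene carbon C5 is double-bonded to the positively charged nitrogen N6, which also bears an ethyl group and the negatively charged oxygen O2. Both alkynes are terminal: C1 carries a hydrogen, C3 carries a methylene link, and a triple bond joins C1 and C3. In both reactions two bonds form, C5-C1 and O2-C3, and no bond breaks. C5-N6 drops to a single bond, and C1-C3 drops to a double bond. The one group that is changed stands on the methylene link, one atom removed from C3, which gains a bond. In the methoxymethyl member this group is a methylene bonded to the oxygen of a methyl ether. In the oxazol-2-yl member it is a five-membered ring of three carbons, one nitrogen and one oxygen, attached through the carbon between the nitrogen and the oxygen. Each product contains a neutral five-membered ring of three carbons, one nitrogen and one oxygen. This ring runs from N6 through C5, C1, C3 and O2 back to N6, with the ethyl group on N6 and the double bond between C1 and C3.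

Which barrier is the lower is said only for gaps over 1.0 kcal/mol; every barrier below is an electronic energy at B3LYP-D3(BJ)/def2-SVP; the zero of both barriers is the separated molecules; the geometries come from the gas phase for both media. In the gas phase the barrier is 8.9 kcal/mol for the methoxymethyl member and 5.3 kcal/mol for the oxazol-2-yl member; the gap is 3.6 kcal/mol, and the lower barrier is the oxazol-2-yl member's. In a conductor-like polarizable continuum model of toluene one finds a barrier of 10.8 kcal/mol for the methoxymethyl member and of 7.7 kcal/mol for the oxazol-2-yl member; between the two lies a gap of 3.1 kcal/mol, the oxazol-2-yl member being the lower. From the gas phase to the conductor-like model of toluene the methoxymethyl member's barrier moves by +1.9 kcal/mol and the oxazol-2-yl member's by +2.4 kcal/mol; the oxazol-2-yl member's barrier less the methoxymethyl member's makes a gap of -3.6 kcal/mol before the change and of -3.1 kcal/mol after, a move of 0.5 kcal/mol. Among 266 counted pairs that 274 reactions of the class form, 2.2 kcal/mol is the median size of a barrier's move and 0.2 kcal/mol that of a gap's; eight of ten gaps move by 0.4 kcal/mol or less; of the 183 pairs whose gap is called in the gas phase, the order in the conductor-like model of toluene is the same in 173, the reverse in none and too close to call in 10; the count takes in this pair too. Turning to a further pair of the class, the gap in the conductor-like model of toluene is estimated as the gap in the gas phase, plus or minus 0.4 kcal/mol in eight cases of ten; against a gap's 0.2 kcal/mol, a barrier's own median move is 2.2 kcal/mol: twice as much or more; these numbers leave aside how near the continuum model comes to the truth. With 0.5 kcal/mol, the move of this pair's gap lies beyond the allowance of 0.4 kcal/mol; and the order stands: the lower barrier is the oxazol-2-yl member's in the gas phase and in the conductor-like model of toluene.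

How often such an estimate holds was counted on some computed cases of the class; for further cases it may hold less often.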